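`F[C:2]F.C[C:5](C)=[CH:6]c1ccoc1`

I start with the bonds. C2-C5 has to form. C2-C6 has to form. C5-C6 drops to a single bond. Those are the changes I have to track, and here they are as drawn: `F[C:2]F.C[C:5](C)=[CH:6]c1ccoc1>>C[C:5]1(C)[C:2](F)(F)[C@H:6]1c1ccoc1`.

Now I read the partners one at a time. `F[C:2]F` has C2 at its centre. C2 holds just two bonds, both to fluorine. `C[C:5](C)=[CH:6]c1ccoc1` carries the double bond C5-C6. C5 bears two methyl groups. C6 bears one hydrogen and a five-membered ring with one oxygen in it. That ring stays as drawn on both sides of the arrow.

Next, the other side. The product, `C[C:5]1(C)[C@H:6](c2ccoc2)[C:2]1(F)F`, holds a three-membered ring. I check the neighbours atom by atom. C2 has four bonds in the product: two to fluorine, one to C5, one to C6. C5 has four carbon neighbours: two methyl carbons, C2 and C6. C6 keeps its hydrogen and its five-membered ring.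

As drawn, from left to right, this step is an addition of a singlet carbene to an alkene (cyclopropanation).

I have two things to settle: the place of the transition state on the path, and the order in which C2-C5 and C2-C6 change. Now I need numbers. In what follows, the level is B3LYP-D3(BJ)/def2-SVP in the gas phase and the energies are given in electronic energy, unless something else is named; a barrier is counted from the complex of the two partners. Also, the bond orders are of Wiberg's kind, in the IAO basis.

I begin at C2 and its distances to C5 and C6. In the calculation, 1% into the stretch of the path in which the bonds change, the electronic energy at B3LYP-D3(BJ)/def2-SVP in the gas phase stands at 1.7 kcal/mol above the complex of the two partners; C2-C5 is 2.54 Å long (bond order 0.10), C2-C6 is 2.85 Å long (0.08).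

Where does the transition state lie? The transition state comes at 37% of the stretch of the path in which the bonds change.

How high is it? The calculation gives a barrier of 5.4 kcal/mol above the complex of the two partners, in electronic energy at B3LYP-D3(BJ)/def2-SVP in the gas phase. Beside it stands a barrier of 10.7 kcal/mol above the complex of the two partners, in electronic energy at ωB97M-V/def2-TZVP//B3LYP-D3(BJ)/def2-SVP in the gas phase.

How far have the two forming bonds come at that point? Early or late is judged here by the bond orders: on average the two forming bonds have come 36% of their way at the transition state (early under 40%, late over 60%), which makes it early; the place on the way, in per cent of the stretch, is a second measure.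

Do C2-C5 and C2-C6 change together or one after the other? Along the path C2-C5 changes before C2-C6.

At what points of the stretch does each bond reach the middle of its change? C2-C5 has made half of its change by 40% of the stretch of the path in which the bonds change, and C2-C6 has made half of its change by 57% of that stretch.

I commit to the shape of the whole step. The path has a single stage.

I go back to C2-C5 and C2-C6 once more. 76% into the stretch of the path in which the bonds change, the electronic energy at B3LYP-D3(BJ)/def2-SVP in the gas phase stands at 8.6 kcal/mol below the complex of the two partners; C2-C5 is 1.50 Å long (bond order 0.95), C2-C6 is 2.04 Å long (0.62). At 76% of that stretch the path is not yet at its end: the energy there lies 39.1 kcal/mol above the minimum at the product end of the path. The step has a -47.7 kcal/mol reaction energy between the minima at the two ends of the path, in electronic energy at B3LYP-D3(BJ)/def2-SVP in the gas phase.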